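`O=C1CC[N+:1](=[CH2:4])[N-:5]1.c1csc([C:6]#[CH:3])c1>>O=C1CC[N:1]2[CH2:4][CH:3]=[C:6](c3cccs3)[N:5]12`

`O=C1CC[N+:1](=[CH2:4])[N-:5]1.COC[C:6]#[CH:3]>>COC[C:6]1=[CH:3][CH2:4][N:1]2CCC(=O)[N:5]21`

The pair shown is made of two reactions of a single class: each time, from left to right as drawn, a 1,3-dipolar cycloaddition of an azomethine imine to an alkyne.

The same azomethine imine stands on the left-hand side of both reactions: a five-membered ring of N1, N5, a carbonyl carbon and two methylene carbons, with N5 bonded to the carbonyl carbon and an exocyclic methylene carbon, C4, double-bonded to N1. N1 carries a formal positive charge and N5 a formal negative charge. Its partner on that side is a terminal alkyne, with a triple bond between C3, which bears the hydrogen, and C6. The right-hand side of each reaction is one neutral bicyclic molecule. Two bonds form, C4-C3 and N5-C6. C4-N1 drops to a single bond, and C3-C6 is a double bond on the right-hand side. N1, C4, C3, C6 and N5 make up a new five-membered ring, which shares N1 and N5 with the original ring. The one group that is changed sits directly on C6, an atom whose bonds change, on both sides. In the 2-thienyl member it is a thiophene ring, attached through the ring carbon next to sulfur. In the methoxymethyl member it is a methylene carbon bonded to C6 and to the oxygen of a methoxy group. On the right-hand side, C6 is a ring atom bonded to N5 and C3 as well as to this group.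

At neither level is a structure relaxed again: reactants and products stand as optimised at B3LYP-D3(BJ)/def2-SVP; either member's reaction energy is a difference between the separate, relaxed molecules of the two sides: right-hand side less left-hand side; the reaction energies compared are electronic ones, for the gas phase; lower means more negative or less positive, and a lower member is named only where the two differ by more than 1.0 kcal/mol.

For the reaction energy at B3LYP/def2-SVP the calculation returns -52.3 kcal/mol for the 2-thienyl member and -56.2 kcal/mol for the methoxymethyl member; the two differ by 3.9 kcal/mol, with the methoxymethyl member the lower.

The 2-thienyl member's reaction energy at B3LYP-D3(BJ)/def2-SVP amounts to -60.3 kcal/mol, the methoxymethyl member's to -63.4 kcal/mol: a difference of 3.1 kcal/mol, and the methoxymethyl member lies lower.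

Run the methoxymethyl member's reaction forwards and the 2-thienyl member's backwards, on paper: the energy of that exchange is the methoxymethyl member's reaction energy less the 2-thienyl member's.

The shifts from B3LYP/def2-SVP to B3LYP-D3(BJ)/def2-SVP are -8.0 kcal/mol (the 2-thienyl member) and -7.2 kcal/mol (the methoxymethyl member); the difference reads -3.9 kcal/mol at B3LYP/def2-SVP and -3.1 kcal/mol at B3LYP-D3(BJ)/def2-SVP and so changes by 0.8 kcal/mol.

From 257 reactions of this class 263 pairs were formed and counted: the median shift of a reaction energy is 7.6 kcal/mol in size, the median change of a difference 0.6 kcal/mol; eight in ten differences change by 0.9 kcal/mol or less; a lower member can be named at B3LYP/def2-SVP in 214 pairs: at B3LYP-D3(BJ)/def2-SVP the same member is lower in 193, the other in none, and the call is too close in 21; this pair is one of the pairs counted for the class.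

If a further pair from the class is to be judged, estimate the difference at B3LYP-D3(BJ)/def2-SVP by the one at B3LYP/def2-SVP; eight times out of ten the two lie within 0.9 kcal/mol; in 193 of the 214 ranked pairs the lower member stays the same; single reaction energies are shifted at least twice as much, 7.6 kcal/mol against 0.6 kcal/mol in the median; the accuracy of either level is not what these counts test.

Held against that rule, this pair's difference changes by 0.8 kcal/mol, within the rule's 0.9 kcal/mol; at B3LYP/def2-SVP as at B3LYP-D3(BJ)/def2-SVP, the lower reaction energy belongs to the methoxymethyl member.

How often such an estimate holds was counted on some computed cases of the class; for further cases it may hold less often.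

B3LYP-D3(BJ)/def2-SVP puts the reaction energies too low: on the same geometries ωB97M-V/def2-TZVP gives -57.6 kcal/mol for the 2-thienyl member and -60.5 kcal/mol for the methoxymethyl member.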